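Let's start with what is drawn. On the left of the board stands `CC(=O)c1cc[n:7]cc1`, a six-membered ring whose nitrogen, N7, carries no substituent and has only its two ring neighbours, with an acetyl group at the ring position opposite N7. Beside it we write `C[C@:5]1(C(F)(F)F)[O:6][O:3]1`, a three-membered ring of C5, O6 and O3, with a methyl group and a trifluoromethyl group both on C5. Each oxygen of that ring is bonded to C5 and to the other oxygen.

The whole change, with labels, reads `CC(=O)c1cc[n:7]cc1.C[C@:5]1(C(F)(F)F)[O:6][O:3]1>>CC(=O)c1cc[n+:7]([O-:6])cc1.C[C:5](C(F)(F)F)=[O:3]`. As drawn, from left to right, this step is an oxidation of a pyridine at nitrogen to its N-oxide by a dioxirane.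

Let's go through the bonds. N7-O6 forms, O6-O3 breaks and O6-C5 breaks. O3-C5 rises to a double bond. N7 ends with a formal plus charge next to an oxygen with a formal minus charge, and C5 ends as the carbonyl carbon of `CC(=O)C(F)(F)F`, still holding its methyl and trifluoromethyl groups.

We optimise the saddle point and the minima on both sides at B3LYP-D3(BJ)/def2-SVP in the gas phase, and every other level we take up today is a single point on those structures. How high does the saddle point stand above the separated molecules? How far does that figure differ from one level to the next? And what reaction energy goes with each?

Unless the sentence names something else, read every energy as electronic energy at B3LYP-D3(BJ)/def2-SVP in the gas phase and every barrier as measured from the separated molecules.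

We begin where the optimisation was done, and there the calculation gives a barrier that comes to 2.7 kcal/mol above the separated molecules, in electronic energy at B3LYP-D3(BJ)/def2-SVP in the gas phase. For the two sides as drawn, we write down a -36.8 kcal/mol reaction energy between the separate, relaxed molecules of the two sides, in electronic energy at B3LYP-D3(BJ)/def2-SVP in the gas phase.

How does the figure read when the basis set stays and the functional's name changes? The next single point brings a barrier that comes to 6.9 kcal/mol above the separated molecules, in electronic energy at PBE0-D3(BJ)/def2-SVP//B3LYP-D3(BJ)/def2-SVP in the gas phase. With B3LYP-D3(BJ)/def2-SVP as the reference, PBE0-D3(BJ)/def2-SVP//B3LYP-D3(BJ)/def2-SVP gives a barrier, counted from the separated molecules, that is 4.2 kcal/mol higher, in electronic energy in the gas phase. The same single point assigns the two sides a -35.6 kcal/mol reaction energy between the separate, relaxed molecules of the two sides, in electronic energy at PBE0-D3(BJ)/def2-SVP//B3LYP-D3(BJ)/def2-SVP in the gas phase.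

Now we write up a pair of levels with one functional and two basis sets. The first of the pair carries a barrier that comes to 9.1 kcal/mol above the separated molecules, in electronic energy at ωB97X-D/6-311+G(d,p)//B3LYP-D3(BJ)/def2-SVP in the gas phase. With B3LYP-D3(BJ)/def2-SVP as the reference, ωB97X-D/6-311+G(d,p)//B3LYP-D3(BJ)/def2-SVP gives a barrier, counted from the separated molecules, that is 6.4 kcal/mol higher, in electronic energy in the gas phase. For the two sides it has a -35.2 kcal/mol reaction energy between the separate, relaxed molecules of the two sides, in electronic energy at ωB97X-D/6-311+G(d,p)//B3LYP-D3(BJ)/def2-SVP in the gas phase.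

The second of the pair carries a barrier that comes to 13.4 kcal/mol above the separated molecules, in electronic energy at ωB97X-D/def2-TZVP//B3LYP-D3(BJ)/def2-SVP in the gas phase. With B3LYP-D3(BJ)/def2-SVP as the reference, ωB97X-D/def2-TZVP//B3LYP-D3(BJ)/def2-SVP gives a barrier, counted from the separated molecules, that is 10.7 kcal/mol higher, in electronic energy in the gas phase. Its entry for the two sides is a -33.6 kcal/mol reaction energy between the separate, relaxed molecules of the two sides, in electronic energy at ωB97X-D/def2-TZVP//B3LYP-D3(BJ)/def2-SVP in the gas phase.

One name remains on the board, with that same basis set and another functional. Here the calculation gives a barrier that comes to 17.3 kcal/mol above the separated molecules, in electronic energy at M06-2X/def2-TZVP//B3LYP-D3(BJ)/def2-SVP in the gas phase. Its two sides stand at a -29.9 kcal/mol reaction energy between the separate, relaxed molecules of the two sides, in electronic energy at M06-2X/def2-TZVP//B3LYP-D3(BJ)/def2-SVP in the gas phase. With B3LYP-D3(BJ)/def2-SVP as the reference, M06-2X/def2-TZVP//B3LYP-D3(BJ)/def2-SVP gives a barrier, counted from the separated molecules, that is 14.6 kcal/mol higher, in electronic energy in the gas phase.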